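`C[C@@H:8]1[CH:3]=[C:7](c2ccccn2)[CH2:6][N:4]=[N:5]1`

A: The methyl group sits on C8, which is bonded to N5 and to C3. The pyridine ring sits on C7, at the other end of the C3-C7 double bond. C6 is a methylene, bonded to C7 and to N4, and the six-membered ring closes through the nitrogen pair.

B: And the whole step, as drawn?

A: It reads `C[C@@H:8]1[CH:3]=[C:7](c2ccccn2)[CH2:6][N:4]=[N:5]1>>C/[CH:8]=[CH:3]\[C:7](c1ccccn1)=[CH2:6].[N:4]#[N:5]`. As drawn, from left to right, this step is a retro-Diels-Alder loss of dinitrogen from a 3,6-dihydropyridazine to a diene.

B: Which bonds change?

A: C8-N5 and C6-N4 break. C8-C3 rises to a double bond, C7-C6 rises to a double bond, and C3-C7 drops to a single bond. The N4-N5 double bond ends as the triple bond of dinitrogen.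

B: Where does the saddle point come from?

A: The saddle point and the minima on both sides were optimised at B3LYP-D3(BJ)/def2-SVP. Every other level is a single point on those geometries.

B: Then which way does each of those levels move the barrier, and by how much? And how high is the barrier at each one?

A: One convention goes first: unless something else is named, an energy here is an electronic energy at B3LYP-D3(BJ)/def2-SVP in the gas phase, and a barrier is counted from the reactant at its lowest located minimum. Start with the basis set: in electronic energy in the gas phase, the change from B3LYP-D3(BJ)/def2-SVP to B3LYP-D3(BJ)/def2-TZVP//B3LYP-D3(BJ)/def2-SVP lowers the barrier, counted from the reactant at its lowest located minimum, by 1.5 kcal/mol. Next, in electronic energy in the gas phase, the change from B3LYP-D3(BJ)/def2-SVP to M06-2X/def2-TZVP//B3LYP-D3(BJ)/def2-SVP raises the barrier, counted from the reactant at its lowest located minimum, by 2.7 kcal/mol. Then, in electronic energy in the gas phase, the change from B3LYP-D3(BJ)/def2-SVP to PBE0-D3(BJ)/def2-TZVP//B3LYP-D3(BJ)/def2-SVP raises the barrier, counted from the reactant at its lowest located minimum, by 3.2 kcal/mol. Going on, in electronic energy in the gas phase, the change from B3LYP-D3(BJ)/def2-SVP to ωB97M-V/def2-TZVP//B3LYP-D3(BJ)/def2-SVP raises the barrier, counted from the reactant at its lowest located minimum, by 4.0 kcal/mol. For the last of the levels, in electronic energy in the gas phase, the change from B3LYP-D3(BJ)/def2-SVP to ωB97X-D/6-311+G(d,p)//B3LYP-D3(BJ)/def2-SVP raises the barrier, counted from the reactant at its lowest located minimum, by 4.5 kcal/mol.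

B: Those are the shifts. What are the barriers themselves?

A: In the same order of levels, on the geometries optimised at B3LYP-D3(BJ)/def2-SVP, the saddle point's and those of the minima on both sides, the barrier in electronic energy above the reactant at its lowest located minimum in the gas phase comes to 14.8 kcal/mol at B3LYP-D3(BJ)/def2-SVP, 13.2 kcal/mol at B3LYP-D3(BJ)/def2-TZVP, 17.5 kcal/mol at M06-2X/def2-TZVP, 17.9 kcal/mol at PBE0-D3(BJ)/def2-TZVP, 18.8 kcal/mol at ωB97M-V/def2-TZVP and 19.3 kcal/mol at ωB97X-D/6-311+G(d,p).

B: And the energy of the whole reaction, level by level?

A: The calculation gives a -25.8 kcal/mol reaction energy in electronic energy between the separate, relaxed molecules of the two sides at B3LYP-D3(BJ)/def2-SVP in the gas phase. Next stands a -32.0 kcal/mol reaction energy in electronic energy between the separate, relaxed molecules of the two sides at B3LYP-D3(BJ)/def2-TZVP//B3LYP-D3(BJ)/def2-SVP in the gas phase, and after it comes a -32.6 kcal/mol reaction energy in electronic energy between the separate, relaxed molecules of the two sides at M06-2X/def2-TZVP//B3LYP-D3(BJ)/def2-SVP in the gas phase. Then come a -22.4 kcal/mol reaction energy in electronic energy between the separate, relaxed molecules of the two sides at PBE0-D3(BJ)/def2-TZVP//B3LYP-D3(BJ)/def2-SVP in the gas phase and a -31.6 kcal/mol reaction energy in electronic energy between the separate, relaxed molecules of the two sides at ωB97M-V/def2-TZVP//B3LYP-D3(BJ)/def2-SVP in the gas phase. The last of the six is a -28.9 kcal/mol reaction energy in electronic energy between the separate, relaxed molecules of the two sides at ωB97X-D/6-311+G(d,p)//B3LYP-D3(BJ)/def2-SVP in the gas phase.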